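`CCC[C:7]#[N+:2][S-:3].C[CH:9]=[CH2:1]`

Start with what sits on the reacting atoms. All four varied partners are nitrile sulfides: a chain of C7, N2 and S3, drawn with a triple bond C7-N2, a formal positive charge on N2 and a formal negative charge on the terminal S3. N2 and S3 carry no substituent. The one group on the chain stands on C7.

The other partner is always propene, `[CH2:1]=[CH:9]C`. C9 bears the methyl group and C1 is the bare methylene end of the double bond. Written out for the propyl member, the whole change is `CCC[C:7]#[N+:2][S-:3].C[CH:9]=[CH2:1]>>CCC[C:7]1=[N:2][S:3][C@@H:9](C)[CH2:1]1`.

Two bonds form, C7-C1 and S3-C9. C1-C9 drops to a single bond. C7-N2 is drawn triple in the partner and double in the product. The product, `CCCC1=NS[C@@H](C)C1` for propyl, is a five-membered ring with one nitrogen and one sulfur in it, the sulfur next to the methyl-bearing carbon. The same bonds change in all four members.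

What differs is the group on C7: propyl in `CCC[C:7]#[N+:2][S-:3]`, 4-chlorophenyl in `[S-:3][N+:2]#[C:7]c1ccc(Cl)cc1`, 2-fluorophenyl in `Fc1ccccc1[C:7]#[N+:2][S-:3]` and (methoxycarbonyl)methyl in `COC(=O)C[C:7]#[N+:2][S-:3]`. As drawn, these make two pairs. In propyl and (methoxycarbonyl)methyl, C7 is bonded to a methylene carbon. The propyl chain ends in a plain methyl, and the methylene of the other group is bonded to the ester carbon. In the two aryl members, C7 is bonded directly to a carbon of a benzene ring. The chlorine stands on the ring carbon opposite that point of attachment, and the fluorine stands on the ring carbon next to it. C7 is itself an end of the forming C7-C1, and S3, the end of the other new bond, lies two bonds away from C7.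

So what could one say from the drawings alone? The forecaster reasoned that the main cost would be bending the linear dipole toward its bent form in the ring. It argued that conjugation with the carbon-nitrogen triple bond would stabilize the linear form and make bending dearer. It also thought that such conjugation would draw electron density away from the attacking sulfur end. Aryl rings were expected to do both, and the forecaster concluded that both aryl members would lie above both alkyl members.

Among the alkyl groups, the forecaster judged that propyl would donate mildly and leave the dipole most nucleophilic toward propene. The ester group one carbon away should withdraw inductively and slightly deaden the sulfur end. The forecaster expected that the propyl member would have the lowest barrier and the (methoxycarbonyl)methyl member the second lowest.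

Among the aryl groups, the forecaster reasoned that the fluorine next to the point of attachment would push the ring a little out of coplanarity and weaken the conjugation, which is mistaken, as the linear dipole has no plane for the ring to twist out of. The para chlorine should leave its ring conjugated and add a small withdrawing pull. The forecaster expected that the 2-fluorophenyl member would react a bit more easily, and that the 4-chlorophenyl member would have the highest barrier of the four.

Time for energies. For all of these notes, the level is ωB97M-V/def2-TZVP//B3LYP-D3(BJ)/def2-SVP in the gas phase and the energies are given in electronic energy, unless something else is named; a barrier is counted from the separated molecules.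

On the ordering of the four barriers: the blind forecast that the barriers would rise in the order the propyl member, the (methoxycarbonyl)methyl member, the 2-fluorophenyl member and the 4-chlorophenyl member stays open: the calculation does not settle it: in rising order of the barrier in electronic energy above the separated molecules at ωB97M-V/def2-TZVP//B3LYP-D3(BJ)/def2-SVP in the gas phase: the (methoxycarbonyl)methyl member, 9.2 kcal/mol, and the 4-chlorophenyl member, 9.3 kcal/mol, and the 2-fluorophenyl member, 9.6 kcal/mol, and the propyl member, 9.7 kcal/mol, about the same. The whole set spans a range of 0.5 kcal/mol between the lowest and the highest value of the barrier in electronic energy above the separated molecules at ωB97M-V/def2-TZVP//B3LYP-D3(BJ)/def2-SVP in the gas phase in the series.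

What else changes from member to member? Take the reaction energy. In rising order of the reaction energy in electronic energy between the separate, relaxed molecules of the two sides at ωB97M-V/def2-TZVP//B3LYP-D3(BJ)/def2-SVP in the gas phase: the (methoxycarbonyl)methyl member, -55.9 kcal/mol; the 4-chlorophenyl member, -53.4 kcal/mol, and the 2-fluorophenyl member, -53.3 kcal/mol, about the same; the propyl member, -50.6 kcal/mol.

Now the geometry at the saddle point. How far apart are the reacting atoms there? The optimised structures have lengths of 2.21 Å for C7-C1 and 2.83 Å for S3-C9 at the transition state of the propyl member and lengths of 2.25 Å for C7-C1 and 2.81 Å for S3-C9 at the transition state of the 4-chlorophenyl member. Beside these stand lengths of 2.24 Å for C7-C1 and 2.78 Å for S3-C9 at the transition state of the 2-fluorophenyl member and lengths of 2.22 Å for C7-C1 and 2.86 Å for S3-C9 at the transition state of the (methoxycarbonyl)methyl member.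

Next, how far the new bonds have come. For this, bond orders are Wiberg bond orders in the IAO basis, at B3LYP-D3(BJ)/def2-SVP. On average the two forming bonds stand at 27% of their change in bond order at the transition state of the propyl member, and on average the two forming bonds stand at 26% of their change in bond order at the transition state of the 4-chlorophenyl member. For the remaining pair, on average the two forming bonds stand at 27% of their change in bond order at the transition state of the 2-fluorophenyl member, and on average the two forming bonds stand at 26% of their change in bond order at the transition state of the (methoxycarbonyl)methyl member. Placed on the path, the transition state is early in all four members.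

How evenly do the two new bonds change? The saddle points carry a synchronicity of 0.91 at the transition state of the propyl member and a synchronicity of 0.91 at the transition state of the 4-chlorophenyl member, and beside them stand a synchronicity of 0.92 at the transition state of the 2-fluorophenyl member and a synchronicity of 0.91 at the transition state of the (methoxycarbonyl)methyl member.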